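Question: what barrier does the step `CCC[C:3]1=[CH:7][CH2:6][S:8][CH:9]=[CH:1]1>>CCC/[C:3]([CH:7]=[CH2:6])=[CH:1]/[CH:9]=[S:8]` have, and where does that barrier stand among steps of its class? The reactant `CCC[C:3]1=[CH:7][CH2:6][S:8][CH:9]=[CH:1]1` is a six-membered ring of C3, C7, C6, S8, C9 and C1, with a propyl group on C3, two hydrogens on C6, and one hydrogen each on C7, C9 and C1. The step drawn here, read from left to right, is a six-electron ring opening of a 2H-thiopyran, in which the bond from sulfur to the saturated ring carbon breaks, to an open-chain thiocarbonyl compound with a cis middle double bond. The bond that breaks is S8-C6. S8-C9, C6-C7 and C3-C1 each rise to a double bond, and C7-C3 and C1-C9 each drop to a single bond. In the open chain `[CH2:6]=[CH:7]/[C:3](=[CH:1]\[CH:9]=[S:8])CCC`, S8 is a terminal thiocarbonyl sulfur bonded to C9 alone, and C6 is a methylene end. Geometries from B3LYP-D3(BJ)/def2-SVP; on them electronic energies in the gas phase, barriers from the reactant at its lowest located minimum. +0.3 kcal/mol: by so much this step's barrier moves from B3LYP/def2-SVP, 23.8 kcal/mol, to B3LYP-D3(BJ)/def2-SVP, 24.1 kcal/mol. Computed alike, 290 steps of its class show a median move of +0.1 kcal/mol; between -0.1 kcal/mol and +0.5 kcal/mol fall eight of ten moves: this step lies inside that span. At +0.1 kcal/mol the class's median move adds little, so the allowance matters most; take the barrier at B3LYP/def2-SVP of a next step computed alike and add the median of its class; the barrier at B3LYP-D3(BJ)/def2-SVP should lie within 0.4 kcal/mol of that: no fewer than eight of ten counted steps lay within the allowance. Taken as it is, this step's barrier at B3LYP/def2-SVP misses the one at B3LYP-D3(BJ)/def2-SVP by 0.3 kcal/mol; adding the median gives 23.9 kcal/mol and leaves 0.2 kcal/mol: within the allowance. This step is itself among the 290 steps counted. This step's barrier is better taken from ωB97M-V/def2-TZVP, which on the same geometries gives 31.6 kcal/mol.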